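Reading the partners as drawn: the diene `C/[CH:6]=[CH:5]/[CH:2]=[CH:9]/Cl` has a methyl group on C6 and a chlorine on C9, its two ends, and hydrogens on the inner carbons C5 and C2. The other partner, `c1coc(C[CH:3]=[O:1])n1`, reacts through its aldehyde group: C3 carries a hydrogen and a methylene linked to a five-membered ring with one oxygen and one nitrogen in it, and O1 is the carbonyl oxygen.

The step as drawn: `C/[CH:6]=[CH:5]/[CH:2]=[CH:9]/Cl.c1coc(C[CH:3]=[O:1])n1>>C[C@H:6]1[CH:5]=[CH:2][C@@H:9](Cl)[O:1][C@H:3]1Cc1ncco1`.

As drawn, from left to right, this step is a hetero-Diels-Alder reaction of a diene with a heterodienophile.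

Reading across the arrow, C6-C3 forms and C9-O1 forms, and these two new bonds close a six-membered ring in the product through C6, C5, C2, C9, O1 and C3. C5-C2 rises to a double bond. C6-C5 and C2-C9 each drop to a single bond, and C3-O1 drops to a single bond too. The methyl group stays on C6, the chlorine on C9.

At the saddle point the reacting atoms form a ring of six atoms, and the shape is endo. That saddle point and the minima on both sides were optimised at B3LYP-D3(BJ)/def2-SVP; every other level below is a single point on those geometries.

Open questions for later me: how high is the barrier at the geometry's own level, what does each other level give, and how far does each number lie from the first one?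

The setting, unless another is named: electronic energy, B3LYP-D3(BJ)/def2-SVP, the gas phase, with a barrier measured from the separated molecules.

The calculation puts the step at a 16.6 kcal/mol barrier in electronic energy above the separated molecules at B3LYP-D3(BJ)/def2-SVP in the gas phase. For the whole reaction it has a -29.2 kcal/mol reaction energy in electronic energy between the separate, relaxed molecules of the two sides at B3LYP-D3(BJ)/def2-SVP in the gas phase.

Same functional, other basis set: on those geometries the step has a 16.1 kcal/mol barrier in electronic energy above the separated molecules at B3LYP-D3(BJ)/6-31G(d)//B3LYP-D3(BJ)/def2-SVP in the gas phase. The whole reaction comes to a -28.7 kcal/mol reaction energy in electronic energy between the separate, relaxed molecules of the two sides at B3LYP-D3(BJ)/6-31G(d)//B3LYP-D3(BJ)/def2-SVP in the gas phase. In electronic energy in the gas phase, the change from B3LYP-D3(BJ)/def2-SVP to B3LYP-D3(BJ)/6-31G(d)//B3LYP-D3(BJ)/def2-SVP moves the barrier, counted from the separated molecules, by 0.5 kcal/mol: the two values count as about the same.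

Same basis set as that last one, other functional: here the step has an 18.6 kcal/mol barrier in electronic energy above the separated molecules at M06-2X/6-31G(d)//B3LYP-D3(BJ)/def2-SVP in the gas phase. The reaction side reads as a -34.9 kcal/mol reaction energy in electronic energy between the separate, relaxed molecules of the two sides at M06-2X/6-31G(d)//B3LYP-D3(BJ)/def2-SVP in the gas phase. In electronic energy in the gas phase, the change from B3LYP-D3(BJ)/def2-SVP to M06-2X/6-31G(d)//B3LYP-D3(BJ)/def2-SVP raises the barrier, counted from the separated molecules, by 2.0 kcal/mol.

Back on the basis set of the geometries, two levels remain. The first of them has a 14.8 kcal/mol barrier in electronic energy above the separated molecules at PBE0-D3(BJ)/def2-SVP//B3LYP-D3(BJ)/def2-SVP in the gas phase, with a -36.4 kcal/mol reaction energy in electronic energy between the separate, relaxed molecules of the two sides at PBE0-D3(BJ)/def2-SVP//B3LYP-D3(BJ)/def2-SVP in the gas phase. In electronic energy in the gas phase, the change from B3LYP-D3(BJ)/def2-SVP to PBE0-D3(BJ)/def2-SVP//B3LYP-D3(BJ)/def2-SVP lowers the barrier, counted from the separated molecules, by 1.8 kcal/mol.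

The second has a 20.0 kcal/mol barrier in electronic energy above the separated molecules at ωB97X-D/def2-SVP//B3LYP-D3(BJ)/def2-SVP in the gas phase, with a -33.8 kcal/mol reaction energy in electronic energy between the separate, relaxed molecules of the two sides at ωB97X-D/def2-SVP//B3LYP-D3(BJ)/def2-SVP in the gas phase. In electronic energy in the gas phase, the change from B3LYP-D3(BJ)/def2-SVP to ωB97X-D/def2-SVP//B3LYP-D3(BJ)/def2-SVP raises the barrier, counted from the separated molecules, by 3.4 kcal/mol.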